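The 1,3-dioxolan-2-yl member: `C[CH2:7][OH:6].FC(F)[C:9](C1OCCO1)=[O:1]>>C[CH:7]=[O:6].FC(F)[C@@H:9](C1OCCO1)[OH:1]`

The 2-furyl member: `C[CH2:7][OH:6].FC(F)[C:9](c1ccco1)=[O:1]>>C[CH:7]=[O:6].FC(F)[C@H:9](c1ccco1)[OH:1]`

The two reactions drawn here belong to one class: read from left to right, each is an uncatalysed transfer of two hydrogens from an alcohol to a carbonyl group.

Same in both: the alcohol is ethanol, where C7 carries O6, O6 carries H6, and C7 also carries H7 and a methyl group. The other partner is a ketone in each case, with C9 double-bonded to O1, and C9 bears a difluoromethyl group. The bond changes are identical: H7-C9 forms and H7-C7 breaks, H6-O1 forms and O6-H6 breaks. C7-O6 rises to a double bond and C9-O1 drops to a single bond. The one thing changed is the other substituent on C9, so the varied group sits directly on an atom that gains a bond. In the 1,3-dioxolan-2-yl member it is a saturated five-membered ring with two oxygens, joined through the carbon between them. In the 2-furyl member it is a five-membered ring with one oxygen and two double bonds, joined through a carbon next to that oxygen. Neither ring has a bond that forms or breaks as drawn. Products: acetaldehyde from the ethanol in both, and a secondary alcohol from each ketone, where C9 now holds the former H7, O1 holds the former H6, and the difluoromethyl group and the ring stay in place on C9.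

Either member's barrier starts from the separated molecules; the kind of energy and the level stay the same throughout: electronic energy, at B3LYP-D3(BJ)/def2-SVP; no lower barrier is named where the two lie within 1.0 kcal/mol; one set of geometries, from the gas phase, serves both media.

In the gas phase one finds a barrier of 9.5 kcal/mol for the 1,3-dioxolan-2-yl member and of 19.9 kcal/mol for the 2-furyl member, a gap of 10.4 kcal/mol with the 1,3-dioxolan-2-yl member as the lower.

In a conductor-like polarizable continuum model of acetonitrile the barrier is 13.4 kcal/mol for the 1,3-dioxolan-2-yl member and 22.4 kcal/mol for the 2-furyl member; between the two lies a gap of 9.0 kcal/mol, the 1,3-dioxolan-2-yl member being the lower.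

The change from the gas phase to the conductor-like model of acetonitrile moves the 1,3-dioxolan-2-yl member's barrier by +3.9 kcal/mol and the 2-furyl member's by +2.5 kcal/mol: the gap (the 2-furyl member's barrier less the 1,3-dioxolan-2-yl member's) goes from +10.4 kcal/mol to +9.0 kcal/mol and so moves by 1.4 kcal/mol.

For the 250 pairs counted in this class, which 226 reactions make up, a single barrier moves by a median of 2.4 kcal/mol, the gap of a pair by a median of 0.4 kcal/mol, signs left aside; eight of ten gaps stay within 0.9 kcal/mol; where the gap is called in the gas phase, in 136 pairs, the order holds in the conductor-like model of acetonitrile in 111, turns in none and is too close to call in 25; this pair is one of those counted.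

Turning to a further pair of the class, take the gap in the gas phase as the estimate of the gap in the conductor-like model of acetonitrile, usually to within 0.9 kcal/mol; a barrier by itself moves by 2.4 kcal/mol in the median, at least twice as far as a gap (0.4 kcal/mol); how true the continuum model is lies outside these numbers.

This pair's gap moves by 1.4 kcal/mol, beyond the allowance of 0.9 kcal/mol; the 1,3-dioxolan-2-yl member has the lower barrier in the gas phase and in the conductor-like model of acetonitrile alike: the order holds.

How often such an estimate holds was counted on some computed cases of the class; for further cases it may hold less often.

Outside that comparison, on the same geometries, the more reliable ωB97M-V/def2-TZVP gives gas-phase barriers of 19.8 kcal/mol for the 1,3-dioxolan-2-yl member and 28.5 kcal/mol for the 2-furyl member.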